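`[H]/[N:1]=[CH:7]/C(=O)O.C[CH2:6][CH2:4][OH:5]`

What does it do to this six-atom transition state if the group on C7 is a carboxy group in one case and a methoxy group in the other?

Let us put the carboxy member on the board: `[H]/[N:1]=[CH:7]/C(=O)O.C[CH2:6][CH2:4][OH:5]>>[O:5]=[CH2:4].C[CH2:6][CH:7](C(=O)O)[NH2:1]`. The imine is `[H]/[N:1]=[CH:7]/C(=O)O`, the alcohol is `C[CH2:6][CH2:4][OH:5]`. Between reactants and products, C6-C7 forms and H5-N1 forms, while C4-C6 breaks and O5-H5 breaks. The products are `C=O` and `CCC(N)C(=O)O`. The methoxy member is `[H]/[N:1]=[CH:7]/OC.C[CH2:6][CH2:4][OH:5]>>[O:5]=[CH2:4].CO[CH:7]([NH2:1])[CH2:6]C`, with `[H]/[N:1]=[CH:7]/OC` as the imine and the very same alcohol. The varied group sits directly on C7, an atom that receives a new bond, and next to N1, which receives H5. How high is each barrier? Which bonds at the saddle point feel the exchange, and where does the charge sit?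

We need energies now, and what follows is electronic energy at B3LYP-D3/TZVP in the gas phase wherever nothing else is named, with each barrier counted from the separate reactants, each as the data set optimised it on its own. The energies are the RGD1 data set's own, at B3LYP-D3/TZVP; the set assigned each saddle point to its reaction with a trained classifier and reports no path followed from any of them at a DFT level; bond orders and charges are ours, at B3LYP-D3(BJ)/def2-SVP on the data set's geometries. For the two barriers we write down that going from the methoxy member to the carboxy member lowers the barrier in electronic energy at B3LYP-D3/TZVP in the gas phase (above the separate reactants, each as the data set optimised it on its own) by 4.5 kcal/mol, from 61.4 kcal/mol to 56.9 kcal/mol. For the two sides of the step, the reaction energy in electronic energy at B3LYP-D3/TZVP in the gas phase (between the molecules of the two sides, each as the data set optimised it on its own) for the methoxy member, 3.8 kcal/mol, is higher than that for the carboxy member, -4.7 kcal/mol.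

Now the saddle points, one picture each. A note on the terms: bond orders are Wiberg bond orders in the IAO basis and charges are IAO charges, at B3LYP-D3(BJ)/def2-SVP on the data set's geometries. On where they stand between the two sides, the transition state is central in both members.

The group is on C7. The bond we ask about at once is C6-C7. Here C6-C7 at the transition state of the carboxy member, 2.59 Å, is longer than that bond at the transition state of the methoxy member, 2.48 Å. Within each member, at the transition state of the carboxy member, C6-C7 is less advanced than C4-C6, and at the transition state of the methoxy member, C4-C6 is further along than C6-C7.

C6 has to let go of C4 as well. How long is that breaking bond? We find that C4-C6 at the transition state of the carboxy member, 2.18 Å, is shorter than that bond at the transition state of the methoxy member, 2.22 Å.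

Then the proton side of the ring. For the bond of H5 to oxygen, O5-H5 at the transition state of the carboxy member, 1.45 Å, is shorter than that bond at the transition state of the methoxy member, 1.53 Å. Set against the carbon-carbon cleavage, at the transition state of the carboxy member, C4-C6 is less advanced than O5-H5, and at the transition state of the methoxy member, O5-H5 is further along than C4-C6. What stays put we note once: the two members are about the same in the H5-N1 distance, the charge on C4 and the charge on H5, all at the transition state.

That leaves the charges on the reacting atoms. At the substituted carbon, the charge on C7 at the transition state of the methoxy member, 0.26 e, is more positive than that at the transition state of the carboxy member, 0.00 e. On its nitrogen neighbour, the charge on N1 at the transition state of the methoxy member, -0.42 e, is more negative than that at the transition state of the carboxy member, -0.35 e. On the oxygen, the charge on O5 at the transition state of the methoxy member, -0.51 e, is more negative than that at the transition state of the carboxy member, -0.48 e. On the migrating carbon, the charge on C6 at the transition state of the carboxy member, -0.35 e, is more positive than that at the transition state of the methoxy member, -0.43 e.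

Does the charge on C6 go along with the barrier in this pair?

In this pair the lower barrier in electronic energy at B3LYP-D3/TZVP in the gas phase goes with the less negative charge on C6 at the transition state.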